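Right, everyone, eyes on the drawing, because you can read a lot from it before any energy appears. Here is the reaction for one of our two members: `F/[CH:8]=[CH:1]/[CH:4]=[CH2:7].FC(F)(F)c1cccc([CH:5]=[O:6])c1>>FC(F)(F)c1cccc([C@@H:5]2[CH2:7][CH:4]=[CH:1][C@@H:8](F)[O:6]2)c1`. What sits on the reacting atoms? Fluorine sits on C8, at one end of the diene, and C7 at the other end is a methylene group. C5 is the aldehyde carbon, bonded to O6 and carrying an aryl ring. Two bonds form, C7-C5 and C8-O6, and a ring of six atoms closes. Inside that ring, C4-C1 rises to a double bond, while C8-C1, C4-C7 and C5-O6 drop to single bonds.

What do we change? Only the aryl group on C5, an atom that gains a bond. One aldehyde is `[O:6]=[CH:5]c1cccc(C(F)(F)F)c1`, with the trifluoromethyl group in the meta position of the ring. The other is `[O:6]=[CH:5]c1ccccc1Cl`, with chlorine in the ortho position, on the ring carbon next to the one bonded to C5.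

What would you expect from these structures alone? The forecaster reasoned that the barrier would depend mainly on the electrophilicity of C5. The forecaster expected the trifluoromethyl group to withdraw strongly from its distant position at no penalty. It reasoned that the chlorine would withdraw as well. It argued that the chlorine would also twist the ring against the carbonyl and stand in the way of C7. The forecaster concluded that the 3-(trifluoromethyl)phenyl member would have the lower barrier. It guessed a size for the gap as well.

Here the level is ωB97M-V/def2-TZVP//B3LYP-D3(BJ)/def2-SVP in the gas phase, energies are told in electronic energy and a barrier is measured from the separated molecules, save where something else is named. The members are compared by their exo transition states, and the endo ones are left out. On the order of the two barriers, the blind forecast that the 3-(trifluoromethyl)phenyl member would have the lower barrier does not hold: the barrier in electronic energy above the separated molecules at ωB97M-V/def2-TZVP//B3LYP-D3(BJ)/def2-SVP in the gas phase for the 2-chlorophenyl member, 21.8 kcal/mol, is lower than that for the 3-(trifluoromethyl)phenyl member, 23.0 kcal/mol. The blind forecast of 1.5 kcal/mol for the gap by which the 3-(trifluoromethyl)phenyl member would lie below the other, both barriers taken in electronic energy above the separated molecules at ωB97M-V/def2-TZVP//B3LYP-D3(BJ)/def2-SVP in the gas phase, came out 2.7 kcal/mol too large. Stated as one difference between the members, the barrier in electronic energy above the separated molecules at ωB97M-V/def2-TZVP//B3LYP-D3(BJ)/def2-SVP in the gas phase of the 3-(trifluoromethyl)phenyl member lies 1.2 kcal/mol above that of the 2-chlorophenyl member.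

Now go to the transition states. The change stands on C5. The bond to ask about is C7-C5, and then C8-O6. You need one convention for this: charges are IAO charges and bond orders are Wiberg bond orders in the IAO basis, at B3LYP-D3(BJ)/def2-SVP. Put the two structures side by side, and the two members are about the same in the C7-C5 distance, the C8-O6 distance, the charge on C7, the charge on C8, the charge on C5 and the charge on O6, all at the transition state. How far along the path does each saddle point stand? The transition state is early in both members. And where does the step end? The reaction energy in electronic energy between the separate, relaxed molecules of the two sides at ωB97M-V/def2-TZVP//B3LYP-D3(BJ)/def2-SVP in the gas phase for the 2-chlorophenyl member, -35.4 kcal/mol, is lower than that for the 3-(trifluoromethyl)phenyl member, -33.8 kcal/mol. To close, look at the barriers on the geometry's own footing, where the barrier in electronic energy above the separated molecules at B3LYP-D3(BJ)/def2-SVP in the gas phase for the 3-(trifluoromethyl)phenyl member, 18.1 kcal/mol, is higher than that for the 2-chlorophenyl member, 16.6 kcal/mol.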